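`[CH2:1]=[CH2:7].[H]/N=C(/C)[C:4](=C)[NH2:3]`

Start with the bonds that change here: C7-C4 and C1-N3 form and C4-N3 breaks, as you can read from the reaction `[CH2:1]=[CH2:7].[H]/N=C(/C)[C:4](=C)[NH2:3]>>[H]/N=C(/C)[C:4](=C)[CH2:7][CH2:1][NH2:3]`. The class of this step gathers steps that start from two molecules, drawn from a public data set and recomputed at one level, in each of which, as here, a carbon-carbon bond forms, a carbon-nitrogen bond forms, a carbon-nitrogen bond breaks and a carbon-carbon double bond becomes a single bond. In the steps of one class the same bonds change and the same ones share an atom; the members have at most 10 non-hydrogen atoms.

What are the two molecules? The first is ethene: two methylene carbons, C1 and C7, joined by a double bond, each with two hydrogens. The second is an open chain of six non-hydrogen atoms, and you find its two reacting atoms side by side, C4 and N3. What does C4 carry? It has three neighbours: the amino group N3, a methylene end held by a double bond, and an imine carbon that bears a methyl group and an imine nitrogen with one hydrogen. And N3? It bears two hydrogens, and C4 is its one neighbouring carbon.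

Which atom finds which partner? C7 of ethene forms the new bond to C4, C1 forms the new bond to N3, C4-N3 breaks, and C7-C1 drops to a single bond. At the saddle point the reacting atoms C4, C7, C1 and N3 make a ring of four atoms. What is new in the product? C4 bears C7 in place of the amino group, and the amino group N3 stands on C1, at the end of a two-carbon chain.

Both barriers count from the separated molecules, at B3LYP-D3(BJ)/def2-SVP in the gas phase, with geometries and harmonic frequencies of that level; in this class two molecules meet at the saddle point. Zero-point energy is what a molecule's vibrations keep at absolute zero; a barrier takes in its change from starting point to saddle point. This step's barrier is 56.6 kcal/mol in electronic energy and 57.9 kcal/mol with zero-point energy: a correction of +1.3 kcal/mol. Counted over 210 of the class's steps, the correction has a median of +1.1 kcal/mol; the middle four fifths reach from +0.3 kcal/mol to +1.9 kcal/mol; the step told here lies inside that range. For a further step of the class: its electronic barrier plus 1.1 kcal/mol, margin 0.8 kcal/mol: enough in at least four of five counted steps. Applied here the rule yields 57.7 kcal/mol, the calculation 57.9 kcal/mol; that leaves 0.2 kcal/mol, which is inside the margin.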